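As drawn, the reactant `[CH2:9]=[CH:8]/[CH:2]=[C:5](\[CH:3]=[CH2:1])C[Si](C)(C)C` is an open chain of six reacting carbons, C1, C3, C5, C2, C8 and C9, carrying three conjugated double bonds. C1 and C9 are the unsubstituted methylene ends. The only substituent on the reacting atoms sits on C5: a methylene group that bears a trimethylsilyl group. In the product `C[Si](C)(C)C[C:5]1=[CH:3][CH2:1][CH2:9][CH:8]=[CH:2]1` the new bond C9-C1 forms and closes a six-membered ring. C8-C2 rises to a double bond, as does C5-C3, while C9-C8, C2-C5 and C3-C1 each drop to a single bond.

The forecaster reasoned that the group on C5 would take no part in the bonding. It should therefore leave the barrier close to that of the unsubstituted triene. The forecaster thought that this parent closure would be demanding, since the chain would have to coil up from an extended lowest minimum until its ends approach. For the reaction energy, the forecaster argued that a pi bond would be exchanged for a new sigma bond in a ring that would keep two conjugated double bonds, so it expected a release of energy.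

A convention comes before any energy: energies are given in electronic energy at ωB97M-V/def2-TZVP//B3LYP-D3(BJ)/def2-SVP in the gas phase, unless something else is named, and a barrier is counted from the reactant at its lowest located minimum. For the ring closure the calculation finds a 29.9 kcal/mol barrier in electronic energy above the reactant at its lowest located minimum at ωB97M-V/def2-TZVP//B3LYP-D3(BJ)/def2-SVP in the gas phase. On the height of the saddle point, the blind forecast of 30.0 kcal/mol for the barrier in electronic energy above the reactant at its lowest located minimum at ωB97M-V/def2-TZVP//B3LYP-D3(BJ)/def2-SVP in the gas phase came out 0.1 kcal/mol too high, which counts as a hit. Across the two sides of the step the computed result is a -20.2 kcal/mol reaction energy in electronic energy between the separate, relaxed molecules of the two sides at ωB97M-V/def2-TZVP//B3LYP-D3(BJ)/def2-SVP in the gas phase. The blind forecast of -17.0 kcal/mol for the reaction energy in electronic energy between the separate, relaxed molecules of the two sides at ωB97M-V/def2-TZVP//B3LYP-D3(BJ)/def2-SVP in the gas phase came out 3.2 kcal/mol too high.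

The same geometries were then evaluated at the other levels: the barrier in electronic energy above the reactant at its lowest located minimum in the gas phase, always with the saddle point and the minima on both sides as optimised at B3LYP-D3(BJ)/def2-SVP, comes to 28.1 kcal/mol at B3LYP-D3(BJ)/def2-SVP, 29.7 kcal/mol at M06-2X/6-311+G(d,p), 30.4 kcal/mol at ωB97X-D/def2-TZVP and 29.9 kcal/mol at ωB97M-V/def2-TZVP. Against the level of the geometry itself, in electronic energy in the gas phase, the change from B3LYP-D3(BJ)/def2-SVP to M06-2X/6-311+G(d,p)//B3LYP-D3(BJ)/def2-SVP raises the barrier, counted from the reactant at its lowest located minimum, by 1.6 kcal/mol. Likewise, in electronic energy in the gas phase, the change from B3LYP-D3(BJ)/def2-SVP to ωB97X-D/def2-TZVP//B3LYP-D3(BJ)/def2-SVP raises the barrier, counted from the reactant at its lowest located minimum, by 2.3 kcal/mol.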